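Which bonds change in this step, and how high is its barrier? In `C[C:4]1=[C:1](C)[CH2:2][C:5](=[O:3])[CH2:6]1>>C[C:4]([C:1](C)=[CH2:2])=[CH2:6].[C-:5]#[O+:3]`, the carbonyl carbon C5 of the reactant stands between two methylene groups, C2 and C6; C2 is bonded to C1 and C6 to C4, and C1 and C4 each carry a methyl group. As drawn, from left to right, this step is a cheletropic loss of carbon monoxide from a cyclic ketone to a diene. The ketone has a five-membered ring, with a double bond between C1 and C4. Two bonds break: C2-C5 and C6-C5. In carbon monoxide C5 is bonded to O3 alone, by a bond drawn triple where the ketone has it double, with a formal negative charge on C5 and a formal positive charge on O3. C1-C4 drops to a single bond. C2-C1 rises to a double bond, and C4-C6 rises to a double bond. C2 and C6 are the terminal carbons of the diene, and C1 and C4 are its inner carbons. Nothing was optimised in a solvent model: the gas-phase geometries are kept, and the energy in such a model is computed on them as they are; the level is B3LYP-D3(BJ)/def2-SVP throughout, and the kind of energy is electronic; the zero of every barrier is the reactant at its lowest located minimum. This step's barrier is 56.3 kcal/mol in the gas phase and 57.5 kcal/mol in a conductor-like polarizable continuum model of toluene; that makes a shift of +1.2 kcal/mol. Among the steps counted for the class, 453 in all, the median shift of the barrier is +1.1 kcal/mol; eight of ten lie between +0.6 kcal/mol and +1.4 kcal/mol; this step is one of the counted; it lies within that span. When a further step of the class is taken up, the barrier in the gas phase plus 1.1 kcal/mol serves as the estimate of the one in the conductor-like model of toluene, the margin being 0.5 kcal/mol, the farthest that the span runs from its median; such a margin leaves the continuum model's own error aside. This step's barrier by the rule is 56.3 kcal/mol plus 1.1 kcal/mol, which is 57.4 kcal/mol, while the conductor-like model of toluene gives 57.5 kcal/mol; the gap, 0.1 kcal/mol, lies inside the margin; with nothing added the gap would be 1.2 kcal/mol.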